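The bonds to be made and broken are read from the reaction as drawn, `[H]/[N:5]=[C:2](\O)C[C:8](=O)[NH2:1]>>O=[C:8]1C[C:2](O)([NH2:1])[NH:5]1`. Its class: steps of two public data sets, computed anew, in which bonds between the same elements form, break and change their order in the same pattern. The reactant is an open chain of three carbons and carries no formal charge. C2 at one end is the carbon of an imidic acid group: it bears a hydroxyl group and a double bond to N5, and N5 bears one hydrogen. C8 at the other end is the carbon of a primary amide: it bears a carbonyl oxygen and a single bond to N1, and N1 bears two hydrogens. A methylene carbon joins C2 to C8, and neither of its carbon-carbon bonds stands among the changes. Reactant and product are isomers. Two bonds form, C2-N1 and C8-N5, and one breaks, C8-N1. C2-N5 drops to a single bond. Both carbon-oxygen bonds stay as drawn, the one to the hydroxyl group on C2 and the one to the carbonyl oxygen on C8. No hydrogen changes its atom: the one on N5, the two on N1 and the one on the hydroxyl oxygen stay where they are drawn. At the saddle point the reacting atoms C2, N1, C8 and N5 form a ring of four atoms. New in the product is a four-membered lactam ring made of C2, N5, C8 and the methylene carbon, in which C2 now has four neighbours and bears both the hydroxyl group and the amino group of N1. Gas phase, electronic energies, barriers from the minimum at the reactant end of the path; the geometries come from B3LYP-D3(BJ)/def2-SVP. The barrier of this step: 81.5 kcal/mol at B3LYP/def2-SVP; 80.7 kcal/mol at B3LYP-D3(BJ)/def2-SVP; the move, -0.8 kcal/mol. In its class, 101 steps computed alike, the same change comes to -0.6 kcal/mol in the median and to between -1.7 kcal/mol and +0.2 kcal/mol in eight of ten: this step lies inside that span. A next step of this class computed alike: its barrier at B3LYP/def2-SVP plus the class's median, give or take 1.1 kcal/mol, is what to expect at B3LYP-D3(BJ)/def2-SVP: it held in eight of ten or more of these steps. On this step itself 81.5 kcal/mol with the median added gives 80.9 kcal/mol, 0.2 kcal/mol from the 80.7 kcal/mol at B3LYP-D3(BJ)/def2-SVP: within that allowance; with nothing added the two barriers lie 0.8 kcal/mol apart; this step is one of the 101 steps counted.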